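The forecaster had before it the structures of `C/[N:5]=[C:6](/[O:9][C:8](C)=O)C1CC1` and `C[C:8](=O)[N:5](C)[C:6](=[O:9])C1CC1`, the bonds that change, the level and the medium, and it had none of the computed numbers. In the reactant, N5 carries a methyl group and is double-bonded to C6. C6 also bears a cyclopropyl ring and O9, and O9 carries the acetyl group through C8. In the product, the acetyl group is bonded to N5. N5-C8 forms and O9-C8 breaks, C6-O9 rises to a double bond and C6-N5 drops to a single bond. Two questions stand open from the drawings alone: what the passage of C8 from O9 to N5 costs, and what the saddle point looks like.

The forecaster reasoned that the lone pair on N5 would attack C8 while O9 let go of it, and that the transfer would pass through a tight ring. The forecaster argued that the angle at C8 between incoming nitrogen and departing oxygen would be forced well below tetrahedral, and that the N5-C6-O9 angle would have to contract. It judged that this cost and the partial loss of carbonyl conjugation at C8 would put the barrier above that of a free bimolecular acyl substitution. The forecaster expected the overall process to run downhill, so it argued that the transition state should not be late. It thought that the tight ring would temper any product-like character, and it concluded that the saddle point would be central. The forecaster expected N5-C8 and O9-C8 both to be stretched well beyond their equilibrium values at that point.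

Geometry can be taken up bond by bond. The optimised structures have N5-C8 measuring 1.42 Å at the product end of the path and N5-C8 measuring 1.90 Å at the transition state. The forecast of 1.95 Å for N5-C8 came out 0.05 Å too long, which counts as a hit. On the oxygen side, the calculation has O9-C8 measuring 1.38 Å at the reactant end of the path and O9-C8 measuring 1.74 Å at the transition state. As regards the departing oxygen, the forecast of 1.85 Å for O9-C8 came out 0.11 Å too long, which counts as a hit.

The bonding itself is the next matter. The bond orders are of Wiberg's kind, in the IAO basis and the charges are IAO charges, at B3LYP-D3(BJ)/def2-SVP. The saddle point shows N5-C8 with a bond order of 0.42 at the transition state and O9-C8 with a bond order of 0.49. At C6 the computed values are C6-O9 with a bond order of 1.26 and C6-N5 with a bond order of 1.55. Put on a common scale, N5-C8 stands at 39% of its change in bond order, and O9-C8 stands at 50% of its change in bond order. The two forming and breaking bonds have made 45% of their change in bond order on average. The blind forecast that the transition state would be central holds: the saddle point is central.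

The charges around the moving group come next. The calculation has -0.34 e on O9 at the reactant end of the path and -0.45 e on O9 at the transition state. For the nitrogen it has -0.33 e on N5 at the reactant end of the path and -0.28 e on N5 at the transition state. The acyl carbon shows 0.54 e on C8 at the reactant end of the path and 0.51 e on C8 at the transition state.

What remains is the energy of the step. What follows is electronic energy at ωB97M-V/def2-TZVP on geometries from B3LYP-D3(BJ)/def2-SVP in the gas phase wherever nothing else is named, with each barrier counted from the minimum at the reactant end of the path. Between the two structures stands a reaction energy in electronic energy between the minima at the two ends of the path at ωB97M-V/def2-TZVP//B3LYP-D3(BJ)/def2-SVP in the gas phase that comes to -19.5 kcal/mol. The effect of a surrounding medium can be stated briefly. Going from the gas phase to the SMD (solvation model based on density) continuum model of acetonitrile at B3LYP-D3(BJ)/def2-SVP, in electronic energy, moves the barrier, counted from the reactant at its lowest located minimum, by 0.6 kcal/mol, which counts as about the same. For the other continuum case, going from the gas phase to the SMD (solvation model based on density) continuum model of toluene at B3LYP-D3(BJ)/def2-SVP, in electronic energy, lowers the barrier, counted from the reactant at its lowest located minimum, by 1.1 kcal/mol. Then comes the barrier itself. Keeping the structures of the saddle point and of the minima on both sides as B3LYP-D3(BJ)/def2-SVP gave them, the barrier in electronic energy above the minimum at the reactant end of the path in the gas phase is 15.9 kcal/mol at B3LYP-D3(BJ)/def2-SVP, 15.9 kcal/mol at B3LYP-D3(BJ)/6-31G(d), 15.2 kcal/mol at PBE0-D3(BJ)/def2-SVP, 17.0 kcal/mol at ωB97X-D/def2-TZVP and 16.8 kcal/mol at ωB97M-V/def2-TZVP. The blind forecast of 30.0 kcal/mol for the barrier in electronic energy above the minimum at the reactant end of the path at ωB97M-V/def2-TZVP//B3LYP-D3(BJ)/def2-SVP in the gas phase came out 13.2 kcal/mol too high.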